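What can be read off the drawings before any number is asked for? The methyl member is `[H]/N=[C:4](C)\[C:5](C)=[C:1](\N)[O:8]C`, and the hydrogen member is `[H]/N=[CH:4]\[C:5](C)=[C:1](\N)[O:8]C`. In both, C4 is the imine carbon, bonded to nitrogen and to C5. C5 bears a methyl group and is doubly bonded to C1. C1 bears an amino group and the methoxy oxygen O8. The one thing that varies is the group on C4: a methyl group in one member, a hydrogen in the other.

Which bonds must change? Written out for the methyl member, the reaction is `[H]/N=[C:4](C)\[C:5](C)=[C:1](\N)[O:8]C>>[H]/N=[C:4](/C)[O:8]C.C[C:5]#[C:1]N`. C4-O8 forms, C5-C4 breaks and C1-O8 breaks. The products are `[H]/N=[C:4](/C)[O:8]C` or, for the hydrogen member, `[H]/N=[CH:4]\[O:8]C`, each beside `C[C:5]#[C:1]N`. The reacting atoms C4, C5, C1 and O8 make a ring of four atoms at the transition state. The varied group therefore sits directly on an atom that takes on one bond and gives up another.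

What would one say without a calculation? The forecaster reasoned that C4 would take on some cation-like character as the oxygen adds to it. It reasoned that a methyl group there should stabilise such character by donating electron density. The forecaster thought that the methyl group would also stabilise the product with oxygen and nitrogen on C4. It expected some relief for the two neighbouring methyl groups on C4 and C5 as these carbons part, and it judged that the cost of a methyl-bearing carbon in the four-membered ring would weigh less than the electronic gain. The forecaster expected the methyl member to have the lower barrier by a small but clear margin.

An energy needs its convention: energies are given in electronic energy at B3LYP-D3/TZVP in the gas phase, unless something else is named, and a barrier is counted from the reactant as the data set optimised it on its own. The energies are the RGD1 data set's own, at B3LYP-D3/TZVP; the set assigned each saddle point to its reaction with a trained classifier and reports no path followed from any of them at a DFT level; bond orders and charges are ours, at B3LYP-D3(BJ)/def2-SVP on the data set's geometries. As to which member: the blind forecast that the methyl member would have the lower barrier holds: the barrier in electronic energy at B3LYP-D3/TZVP in the gas phase (above the reactant as the data set optimised it on its own) for the hydrogen member, 80.4 kcal/mol, is higher than that for the methyl member, 76.6 kcal/mol. For the size of the gap, the blind forecast of 2.0 kcal/mol for the gap by which the methyl member would lie below the other, both barriers taken in electronic energy at B3LYP-D3/TZVP in the gas phase (above the reactant as the data set optimised it on its own), came out 1.8 kcal/mol too small, which counts as a hit. Set directly side by side, the barrier in electronic energy at B3LYP-D3/TZVP in the gas phase (above the reactant as the data set optimised it on its own) of the methyl member lies 3.8 kcal/mol below that of the hydrogen member.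

What has to be known about the two saddle points? For that, the bond orders are of Wiberg's kind, in the IAO basis and the charges are IAO charges, at B3LYP-D3(BJ)/def2-SVP on the data set's geometries. The group stands on C4, and the bond to ask about is C4-O8, set against the other bond at that carbon: at the transition state of the methyl member, C4-O8 is further along than C5-C4, and at the transition state of the hydrogen member, C5-C4 is less advanced than C4-O8. Next comes the other bond of the oxygen: C1-O8 is further along than C4-O8 at the transition state of the methyl member, and at the transition state of the hydrogen member, C4-O8 is less advanced than C1-O8. On position, the transition state is central in both members. What do the members share? In the calculation, the two members are about the same in the share of its change in bond order that C4-O8 has made, the share of its change in bond order that C5-C4 has made, the share of its change in bond order that C1-O8 has made, the charge on C5, the charge on C1 and the charge on O8, all at the transition state. What differs at the substituted carbon itself? There, the charge on C4 at the transition state of the methyl member, 0.31 e, is more positive than that at the transition state of the hydrogen member, 0.17 e. And on the product side, the reaction energy in electronic energy at B3LYP-D3/TZVP in the gas phase (between the molecules of the two sides, each as the data set optimised it on its own) for the hydrogen member, 36.8 kcal/mol, is higher than that for the methyl member, 31.5 kcal/mol.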